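Student: How close can one come to the barrier and the transition state of this rearrangement from the drawing alone?

A fair test exists for this case. A forecaster was given the two structures, the list of bonds that change and the shape of the path, a boat with the acetyl carbonyl turned s-cis to the double bond that forms beside it, and nothing else. It saw no energy, no distance and no bond order. Let us start where it started. The reactant is `CC(=O)[C@H:3]([CH:5]=[CH2:8])[O:2][C:7](C)=[CH2:4]` and the product is `CC(=O)/[CH:3]=[CH:5]/[CH2:8][CH2:4][C:7](C)=[O:2]`. The oxygen O2 sits between two carbon fragments. On one side it is bonded to C7, which carries a methyl group and a double bond to C4. On the other side it is bonded to C3, which carries an acetyl group and the vinyl group made of C5 and C8. In the step, C4-C8 forms and O2-C3 breaks. C7-O2 rises to a double bond and so does C3-C5, while C4-C7 drops to a single bond and so does C5-C8. The reacting atoms form a ring of six atoms at the transition state.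

Now the reasoning. The forecaster thought that the methyl group on C7 would bring the barrier down somewhat. The forecaster reasoned that a boat should suffer from eclipsing and from poorer overlap of the two terminal carbons, so the barrier was expected to lie above that of a chair. For the geometry, the forecaster argued that the acetyl group on C3 would help the oxygen to depart, so O2-C3 should be stretched markedly. It expected the distance C4-C8 to be a little longer than that. The forecaster judged the two partial bonds to be of like extension, so the transition state should be central.

What does the calculation say of the geometry? Take the breaking bond. The path starts from an O2-C3 distance of 1.42 Å at the reactant end of the path, and the optimised saddle point has an O2-C3 distance of 1.98 Å at the transition state. On this bond, the forecast of 2.05 Å for O2-C3 is 0.07 Å longer than the calculated value and counts as a hit. Turn then to the new carbon-carbon bond. The same structure shows a C4-C8 distance of 2.56 Å, on the way to a C4-C8 distance of 1.54 Å at the product end of the path. The blind forecast of 2.25 Å for C4-C8 at the transition state is 0.31 Å shorter than the calculated value. The two partial bonds are thus less alike in extension than the forecaster judged, with C4-C8 the more extended.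

Distances tell one side of the matter, and bond orders tell how much bonding is there. A word on definitions: charges are IAO charges and bond orders are Wiberg bond orders in the IAO basis, at B3LYP-D3(BJ)/def2-SVP. The saddle point has a bond order of 0.39 for O2-C3 at the transition state and a bond order of 0.23 for C4-C8. Counted as progress, O2-C3 has covered 59% of the way to its product bond order, whereas C4-C8 has covered 23% of the way to its product bond order. As for the pair, the two forming and breaking bonds have made 41% of their change in bond order on average. Regarding the place of the saddle point on the path, the blind forecast that the transition state would be central holds: the saddle point is central.

The height of the barrier remains. For the convention, energies are given in free energy (harmonic, 1 M) at B3LYP-D3(BJ)/def2-TZVP//B3LYP-D3(BJ)/def2-SVP in the gas phase, unless something else is named, and a barrier is counted from the reactant at its lowest located minimum. The reaction itself comes with a reaction energy in free energy (harmonic, 1 M) between the separate, relaxed molecules of the two sides at B3LYP-D3(BJ)/def2-TZVP//B3LYP-D3(BJ)/def2-SVP in the gas phase that comes to -23.8 kcal/mol. The climb to the boat saddle point comes out as a barrier of 24.2 kcal/mol in free energy (harmonic, 1 M) above the reactant at its lowest located minimum at B3LYP-D3(BJ)/def2-TZVP//B3LYP-D3(BJ)/def2-SVP in the gas phase. Against that number, the blind forecast of 31.0 kcal/mol for the barrier in free energy (harmonic, 1 M) above the reactant at its lowest located minimum at B3LYP-D3(BJ)/def2-TZVP//B3LYP-D3(BJ)/def2-SVP in the gas phase lies 6.8 kcal/mol over the calculated value. On the same geometries the more reliable ωB97M-V/def2-TZVP puts this step's barrier 9.2 kcal/mol higher than B3LYP-D3(BJ)/def2-TZVP does.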